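`N/[CH:9]=[N:8]/[CH:2](N)[CH:5]=O`

Which bonds have to be made and which broken among C2, C5, N8 and C9 in `N/[CH:9]=[N:8]/[CH:2](N)[CH:5]=O>>N[CH:9](/[N:8]=[CH:2]\N)[CH:5]=O`? A carbon-carbon bond forms, a carbon-carbon bond breaks, a carbon-nitrogen single bond becomes a double bond and a carbon-nitrogen double bond becomes a single bond: this pattern the step shares with the other members of its class, steps that start from one molecule, all from two public data sets, all recomputed at one level. Of a structure only the changing bonds, and which of them have an atom in common, decide on membership; 10 non-hydrogen atoms is the largest member's size.

Now look at your own molecule. What is the reactant? It is an open chain with no ring and no formal charge, built from seven non-hydrogen atoms, in which N8 links C9 to C2 and C2 carries C5. What sits at each reacting atom? C9 bears one hydrogen and an amino group, and a double bond joins it to N8. N8 bears no hydrogen and has a single bond to C2. C2 is a saturated carbon with one hydrogen, an amino group of its own and the formyl carbon C5. C5 bears one hydrogen and a double bond to oxygen.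

How many bonds are made, and how many broken? One of each: C5-C9 forms and C2-C5 breaks. The other two bonds change order around N8: C2-N8 rises to a double bond and C9-N8 drops to a single bond. At the saddle point, the reacting atoms C2, N8, C9 and C5 form a ring of four atoms. What is new in the product? C9 is now the saturated carbon and bears the formyl group, and C2 is now the carbon double-bonded to N8.

The two barriers are taken from the minimum at the reactant end of the path; one level serves throughout, B3LYP-D3(BJ)/def2-SVP, for geometries and harmonic frequencies too; free energies are for an ideal gas at 1 atm, 298.15 K; in this class one molecule passes through the saddle point. The Gibbs free energy of activation is the electronic barrier plus the changes in zero-point energy and thermal enthalpy, plus the entropy term, which is minus the temperature times the change in entropy. This step's barrier is 72.6 kcal/mol in electronic energy and 71.7 kcal/mol in free energy: a correction of -0.9 kcal/mol. 139 steps of the class are counted: their median correction is -2.2 kcal/mol, and four of five run from -4.0 kcal/mol to -0.6 kcal/mol; this step's correction lies inside that range. On a further step of the class take 2.2 kcal/mol off the electronic barrier and keep a margin of 1.8 kcal/mol: that held in at least four of five counted steps. The rule's answer for this step is 70.4 kcal/mol, the calculated barrier 71.7 kcal/mol; they part by 1.3 kcal/mol: inside the margin.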